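A methyl group and a cyano group sit directly on the reacting atoms of `C[C:2]1=[CH:5]C[CH:4]=[CH:6]1.N#C[C:1]#[CH:7]>>C[C:2]1=[CH:6][C@@H:4]2C[C@H:5]1[C:1](C#N)=[CH:7]2`. As drawn, from left to right, this step is a Diels-Alder reaction with an alkyne as the dienophile. The diene, `C[C:2]1=[CH:5]C[CH:4]=[CH:6]1`, is a five-membered carbocycle with one methylene carbon in its ring. Its two double bonds are C2-C5 and C4-C6, linked through the single bond C2-C6, and its two termini, C5 and C4, are each bonded to the methylene carbon. C2, an inner carbon of the diene, carries the methyl group and stands next to the terminus C5. C6, the other inner carbon, carries one hydrogen, as do both termini. The dienophile, `[CH:7]#[C:1]C#N`, is a terminal alkyne with a triple bond between C1 and C7. C1 carries the cyano group, and C7 carries one hydrogen. The step as drawn pairs C5, the terminus next to the methyl-bearing carbon, with C1, the cyano-bearing carbon of the alkyne, and it pairs C4 with C7. Two bonds form: C5-C1 and C4-C7. Within the diene, C5-C2 drops to a single bond, C6-C4 drops to a single bond, and C2-C6 rises to a double bond. In the alkyne, C1-C7 drops to a double bond. What is new in the product, `C[C:2]1=[CH:6][C@H:4]2[CH:7]=[C:1](C#N)[C@@H:5]1C2`, is a bicyclic skeleton: C4 and C5 are bridgeheads, each bearing one hydrogen, spanned by the methylene carbon and by two bridges of two carbons each, one with the methyl group at C2, the other with the cyano group at C1. The geometries come from B3LYP-D3(BJ)/def2-SVP; the barriers, electronic energies in the gas phase, count from the separated molecules. The barrier of this step: 10.1 kcal/mol at B3LYP-D3(BJ)/def2-SVP; 15.7 kcal/mol at ωB97M-V/def2-TZVP; the move, +5.6 kcal/mol. Of its class 78 steps are computed alike: for them that move has a median of +5.5 kcal/mol, and eight of ten lie between +3.9 kcal/mol and +7.8 kcal/mol: this step lies inside that span. The barrier at B3LYP-D3(BJ)/def2-SVP with the class's median added came within 2.3 kcal/mol of the barrier at ωB97M-V/def2-TZVP in eight of ten or more of these steps: allow for as much on a next step of the class. For this step the sum is 15.6 kcal/mol and the barrier at ωB97M-V/def2-TZVP 15.7 kcal/mol: 0.1 kcal/mol apart, within the allowance; with nothing added the two barriers lie 5.6 kcal/mol apart; this step is itself among the 78 steps counted.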